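`N/[C:1](=[N:4]/C[C:3]#[CH:8])[OH:9]`

The atoms at which the bonds change close a ring of six at the transition state: C1, N4, C3, C8, H9 and O9. In the reactant `N/[C:1](=[N:4]/C[C:3]#[CH:8])[OH:9]` four of the six links of this ring are already bonds. O9 carries H9 and sits on C1; C1 is doubly bonded to N4; C3 and C8 are the two carbons of the terminal alkyne. A methylene group joins N4 to C3 and lies outside the ring of reacting atoms. The amino group on C1 takes no part in the list of changes either.

The product `N[C:1]([N:4]1C[C:3]1=[CH2:8])=[O:9]` shows what has to happen. The hydrogen H9 leaves oxygen and arrives on the terminal carbon, so that O9-H9 breaks and C8-H9 forms. The nitrogen attacks the inner alkyne carbon, and N4-C3 forms. With the methylene group as third member, this new bond gives the three-membered ring of the drawn product, bearing an exocyclic methylene group at C8. Around these events the multiple bonds shift. C1-O9 rises to a double bond, and a carbonyl group stands where the hydroxyl group was. C1-N4 drops to a single bond. The alkyne bond C3-C8 is left as a double bond in the product.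

Three questions remain open from the drawing alone. Does the path have one stage or several? Where on it does the transition state lie? How far has each of the three made or broken bonds come there?

Two conventions are needed for what follows: the bond orders are of Wiberg's kind, in the IAO basis and the charges are IAO charges, and energies are given in electronic energy at B3LYP-D3(BJ)/def2-SVP in the gas phase, unless something else is named, and a barrier is counted from the minimum at the reactant end of the path.

On the shape of the profile, the path runs in one stage. The hydrogen between O9 and C8 is the thing to look at on the reactant side of the summit: at 24% of the stretch of the path in which the bonds change the electronic energy at B3LYP-D3(BJ)/def2-SVP in the gas phase is 37.4 kcal/mol above the minimum at the reactant end of the path, with C8-H9 at 1.31 Å (bond order 0.45), N4-C3 at 2.22 Å (0.27), O9-H9 at 1.36 Å (0.37). For the two bonds to this hydrogen, O9-H9 reaches half of its change at 23% of the stretch of the path in which the bonds change, and C8-H9 reaches half of its change at 25% of that stretch.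

As to the summit itself, the transition state lies at 31% of that stretch, and judged by how far the bond changes have come, the transition state is central. The climb to it appears as a barrier in electronic energy above the minimum at the reactant end of the path at B3LYP-D3(BJ)/def2-SVP in the gas phase that comes to 39.5 kcal/mol. A single-point evaluation on the same geometries yields a barrier in electronic energy above the minimum at the reactant end of the path at ωB97M-V/def2-TZVP//B3LYP-D3(BJ)/def2-SVP in the gas phase that comes to 46.8 kcal/mol.

How does the closure of the small ring compare with the transfer of hydrogen at this place? In the computed bond orders, at the transition state, N4-C3 is less advanced than C8-H9, and O9-H9 is further along than N4-C3 at the transition state. For the bond between nitrogen and carbon, N4-C3 reaches half of its change at 43% of the stretch of the path in which the bonds change.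

What is left to inspect on the product side is the distance from N4 to C3, and the separation of H9 from the oxygen it has left. Close to the end of the stretch these can be read directly: at 97% of the stretch of the path in which the bonds change the electronic energy at B3LYP-D3(BJ)/def2-SVP in the gas phase is 7.4 kcal/mol above the minimum at the reactant end of the path, with C8-H9 at 1.09 Å (bond order 0.93), N4-C3 at 1.59 Å (0.88), O9-H9 at 2.49 Å (0.00).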